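`Fc1ccc([C:9]#[N+:6][O-:3])cc1.C[C:2](C=O)=[CH2:4]`

Let us draw the ring of reacting atoms on the board: C9, N6, O3, C4 and C2, five atoms at the saddle point, where the aldehyde carbonyl group lies s-trans to the reacting C2-C4 double bond. Three of them come from `Fc1ccc([C:9]#[N+:6][O-:3])cc1`, where C9 carries the fluorophenyl group, N6 bears the formal positive charge and O3 the formal negative one. The other two come from `C[C:2](C=O)=[CH2:4]`, where C2 holds both the methyl group and the aldehyde group and C4 is the methylene end.

We read the changes off the drawing. C9-C2 forms and O3-C4 forms. C9-N6 drops to a double bond. C2-C4 drops to a single bond. What we end with is `C[C@@:2]1(C=O)[C:9](c2ccc(F)cc2)=[N:6][O:3][CH2:4]1`, in which C2 has become a carbon with four carbon neighbours and the formal charges on N6 and O3 are gone.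

The saddle point and the minima on both sides of it are optimised at B3LYP-D3(BJ)/def2-SVP, and every other level we write up is a single point on those structures. Before any energy goes on the board we fix our convention: barriers are counted from the separated molecules; unless something else is named they are given in electronic energy, in the gas phase, at B3LYP-D3(BJ)/def2-SVP.

How high is the barrier at the geometry's own level? There we have a barrier in electronic energy above the separated molecules at B3LYP-D3(BJ)/def2-SVP in the gas phase that comes to 7.9 kcal/mol. What do the other levels give for this same saddle point? We take them by name. In the next line of the board stands a barrier in electronic energy above the separated molecules at M06-2X/6-31G(d)//B3LYP-D3(BJ)/def2-SVP in the gas phase that comes to 10.8 kcal/mol. Below it we write a barrier in electronic energy above the separated molecules at M06-2X/def2-TZVP//B3LYP-D3(BJ)/def2-SVP in the gas phase that comes to 15.2 kcal/mol. Then comes a barrier in electronic energy above the separated molecules at PBE0-D3(BJ)/def2-TZVP//B3LYP-D3(BJ)/def2-SVP in the gas phase that comes to 10.3 kcal/mol. The column closes with a barrier in electronic energy above the separated molecules at ωB97X-D/def2-TZVP//B3LYP-D3(BJ)/def2-SVP in the gas phase that comes to 14.7 kcal/mol.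

And what does the ring closure release? At the geometry's own level the computed value is a reaction energy of -36.8 kcal/mol in electronic energy between the separate, relaxed molecules of the two sides at B3LYP-D3(BJ)/def2-SVP in the gas phase. Next we note a reaction energy of -47.0 kcal/mol in electronic energy between the separate, relaxed molecules of the two sides at M06-2X/6-31G(d)//B3LYP-D3(BJ)/def2-SVP in the gas phase. Beside it goes a reaction energy of -39.8 kcal/mol in electronic energy between the separate, relaxed molecules of the two sides at M06-2X/def2-TZVP//B3LYP-D3(BJ)/def2-SVP in the gas phase. The following entry is a reaction energy of -40.1 kcal/mol in electronic energy between the separate, relaxed molecules of the two sides at PBE0-D3(BJ)/def2-TZVP//B3LYP-D3(BJ)/def2-SVP in the gas phase. We finish this column with a reaction energy of -38.7 kcal/mol in electronic energy between the separate, relaxed molecules of the two sides at ωB97X-D/def2-TZVP//B3LYP-D3(BJ)/def2-SVP in the gas phase.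

Now we set each barrier against that of the geometry's own level, in the same order of levels. In electronic energy in the gas phase, the change from B3LYP-D3(BJ)/def2-SVP to M06-2X/6-31G(d)//B3LYP-D3(BJ)/def2-SVP raises the barrier, counted from the separated molecules, by 2.9 kcal/mol. In electronic energy in the gas phase, the change from B3LYP-D3(BJ)/def2-SVP to M06-2X/def2-TZVP//B3LYP-D3(BJ)/def2-SVP raises the barrier, counted from the separated molecules, by 7.3 kcal/mol. In electronic energy in the gas phase, the change from B3LYP-D3(BJ)/def2-SVP to PBE0-D3(BJ)/def2-TZVP//B3LYP-D3(BJ)/def2-SVP raises the barrier, counted from the separated molecules, by 2.4 kcal/mol. In electronic energy in the gas phase, the change from B3LYP-D3(BJ)/def2-SVP to ωB97X-D/def2-TZVP//B3LYP-D3(BJ)/def2-SVP raises the barrier, counted from the separated molecules, by 6.8 kcal/mol.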